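The bonds to be made and broken can be read straight from the drawing, `c1cc([C:5]([CH:7]=[CH2:3])=[N+:9]=[N-:2])co1>>c1cc([C:5]2=[CH:7][CH2:3][N:2]=[N:9]2)co1`. C3-N2 is the one new bond: N2, the outer nitrogen of the diazo group, ties onto C3, the methylene end of the vinyl group. C3-C7, the double bond of that vinyl group, drops to a single bond. C7-C5, a single bond in the reactant, rises to a double bond, and C5-N9 drops from a double to a single bond. N9-N2 is drawn as a double bond on both sides of the arrow.

Nothing leaves and nothing is added: both nitrogens stay in the molecule, and the product is an isomer of the reactant. No hydrogen moves either. C3 is a methylene carbon on both sides of the arrow, and C7 keeps its one hydrogen.

Walk round the product and the ring is plain: C5, C7, C3, N2, N9, and back to C5, five atoms in all. The reactant holds the same atoms as an open chain, with C3 at one end and N2 at the other, so closing the chain takes one new bond. The formal plus on N9 and the formal minus on N2 are gone in the product, where both nitrogens are neutral and C5 is still tied to N9.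

The furan ring is drawn the same in reactant and product. It hangs on C5 on both sides of the arrow, through a ring carbon that does not touch the oxygen. So the job is one ring closure, with the double bonds shuffled along the chain. How high is that climb?

Energies are electronic, at B3LYP-D3(BJ)/def2-SVP; the barrier is counted from the minimum at the reactant end of the path; each number in a solvent rests on single points at the gas-phase geometries and is set against the gas phase; 0.5 kcal/mol or less counts as about the same. For this ring closure the calculation finds a barrier of 22.9 kcal/mol in the gas phase. Acetonitrile lowers the barrier by 0.4 kcal/mol in the conductor-like model and lowers it by 1.0 kcal/mol in SMD: the first counts as about the same as in the gas phase. Toluene lowers the barrier by 0.1 kcal/mol in the conductor-like model and lowers it by 0.6 kcal/mol in SMD: the first counts as about the same as in the gas phase. In the conductor-like model the barrier comes out about the same in acetonitrile and in toluene: 0.3 kcal/mol apart. By charge is meant the IAO charge. The labelled atoms are C5, the diazo carbon that carries the furan ring, the diazo nitrogens N9 and N2, and the vinyl carbons C7 and C3; at them C3-N2 forms, C7-C5 rises to a double bond, C3-C7 and C5-N9 drop to single bonds, and N9-N2 is drawn double on both sides. The labelled atoms bear 0.23 e less charge, whatever its sign, at the transition state than at the reactant end of the path. In every 100 steps computed alike whose labelled atoms bear over 0.10 e less charge, signs aside, at the transition state, acetonitrile in the conductor-like model lowers the barrier in 30, raises it in 35 and leaves it about the same in 35: this step belongs to the 35 with about the same barrier; in SMD acetonitrile lowers this step's barrier.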